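On seeing `C[C:4]1=[CH:2]C(N)[CH:3]=[N:7]1` and `C[C:4]1=[N:7][CH:3]2C(N)[CH:2]12`, the forecaster thought of a closure across a five-membered ring, with C2 and C3 as the two ends of a four-atom unsaturated chain running through C4 and N7. What can be read off the drawing alone? C3-C2 forms. C4-C2 drops to a single bond. C4-N7 rises to a double bond. C3-N7 drops to a single bond. The product has a three-membered ring and a four-membered ring that share one edge. The methyl group stays on C4, and the amino group stays on the saturated carbon that links C2 and C3.

The forecaster reasoned that a product made of two small fused rings should lie well above the reactant in energy. From this it expected a late transition state, one that would already look like the product. The forecaster argued that the five-membered ring would keep the two ends near each other, so that the forming bond should be shorter at the saddle point than in an open chain. Neither the methyl group nor the amino group was expected to help the closure much. The forecaster concluded that the energy cost of the product and the distortion needed should set the size of the barrier.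

What has to be known to test this? The geometry comes before any energy. How close are the two carbons at the top of the path? The optimised saddle point has a C3-C2 distance of 1.99 Å at the transition state, and the bond ends as a C3-C2 distance of 1.52 Å at the product end of the path. On that distance, the blind forecast of 2.05 Å for C3-C2 at the transition state came out 0.06 Å too long, which counts as a hit.

A distance says nothing yet on how much bond there is. For that a definition is needed: by bond order is meant the Wiberg bond order in the IAO basis, by charge the IAO charge, at B3LYP-D3(BJ)/def2-SVP. With it, the saddle point shows a bond order of 0.23 for C3-C2 at the transition state, and C3-C2 stands at 16% of its change in bond order. What of the other three bonds? The calculation finds a bond order of 1.41 for C4-C2, a bond order of 1.18 for C4-N7 and a bond order of 1.30 for C3-N7. Do the two carbons that join carry different charges? C2 goes from a charge of -0.23 e on C2 at the reactant end of the path to a charge of -0.35 e on C2 at the transition state. C3 goes from a charge of 0.03 e on C3 at the reactant end of the path to a charge of 0.26 e on C3 at the transition state. Is there any stop along the way? Here the path has a single stage. Where the saddle point lies along the path is the next question: the blind forecast that the transition state would be late does not hold: the transition state is early.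

Only the energies remain, and they need a convention: barriers are counted from the minimum at the reactant end of the path; unless something else is named they are given in electronic energy, in the gas phase, at M06-2X/def2-TZVP//B3LYP-D3(BJ)/def2-SVP. How does the product compare with the reactant? Between the two minima there is a reaction energy in electronic energy between the minima at the two ends of the path at M06-2X/def2-TZVP//B3LYP-D3(BJ)/def2-SVP in the gas phase that comes to 36.2 kcal/mol. How high is the top, and does the answer depend on the functional? At the level of the geometry the closure has a barrier in electronic energy above the minimum at the reactant end of the path at B3LYP-D3(BJ)/def2-SVP in the gas phase that comes to 69.2 kcal/mol. A second functional on the same structures yields a barrier in electronic energy above the minimum at the reactant end of the path at ωB97M-V/def2-TZVP//B3LYP-D3(BJ)/def2-SVP in the gas phase that comes to 67.1 kcal/mol. The third value is a barrier in electronic energy above the minimum at the reactant end of the path at M06-2X/def2-TZVP//B3LYP-D3(BJ)/def2-SVP in the gas phase that comes to 66.9 kcal/mol. The blind forecast of 50.0 kcal/mol for the barrier in electronic energy above the minimum at the reactant end of the path at M06-2X/def2-TZVP//B3LYP-D3(BJ)/def2-SVP in the gas phase came out 16.9 kcal/mol too low.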